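Trust no arrow until its atoms are checked. Two bonds are at issue, and neither is taken on trust: as drawn, `CC(=O)OCC[S:6]C.C1CC1[CH2:8][Br:3]>>CC(=O)OCC[S@@+:6](C)[CH2:8]C1CC1.[Br-:3]`, S6-C8 forms and C8-Br3 breaks. As drawn, from left to right, this step is a bimolecular alkylation of a sulfide by an alkyl halide to a sulfonium salt. Every other bond on the drawing stays as it is, the ester group and the ring included.

The sulfide `C[S:6]CCOC(C)=O` holds S6 with two neighbours: a methyl group and a chain of two carbons that runs to the oxygen of the ester group. The alkyl halide `[Br:3][CH2:8]C1CC1` holds a three-membered carbon ring. That ring is attached to C8, and C8 also carries Br3 and two hydrogens. On the right of the arrow, in `CC(=O)OCC[S@@+:6](C)[CH2:8]C1CC1`, S6 has three carbon neighbours and a formal positive charge, and Br3 stands alone as the anion `[Br-]`.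

A drawing holds no energy and no bond length, and a sceptic wants both. The terms come in plainly. The level is B3LYP-D3(BJ)/ma-def2-SVP (with p functions on hydrogen) in a conductor-like polarizable continuum model of acetonitrile and the energies are given in electronic energy, unless something else is named; a barrier is counted from the complex of the two partners; the geometries were optimised in that medium too. Charges are IAO charges and bond orders are Wiberg bond orders in the IAO basis.

Start with S6 and C8, a pair with no bond on the left of the arrow, and with C8-Br3, the bond that exists there. How far apart are S6 and C8, and what bond order does C8-Br3 carry, at the point nearest the start? 1% into the stretch of the path in which the bonds change, the electronic energy at B3LYP-D3(BJ)/ma-def2-SVP (with p functions on hydrogen) in a conductor-like polarizable continuum model of acetonitrile stands at 3.5 kcal/mol above the complex of the two partners; S6-C8 is 3.19 Å long (bond order 0.02), C8-Br3 is 2.13 Å long (0.85). The path has a single stage.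

Where, then, does the transition state lie? The transition state comes at 49% of the stretch of the path in which the bonds change. How much of the change in bond order has been made there? The two forming and breaking bonds have made 46% of their change in bond order at the transition state, on average: by that measure (under 40% early, over 60% late) it is central; where it lies on the way, in per cent of the stretch, is another measure. What do S6-C8 and C8-Br3 look like at that place? 49% into the stretch of the path in which the bonds change, the electronic energy at B3LYP-D3(BJ)/ma-def2-SVP (with p functions on hydrogen) in a conductor-like polarizable continuum model of acetonitrile stands at 12.1 kcal/mol above the complex of the two partners; S6-C8 is 2.66 Å long (bond order 0.28), C8-Br3 is 2.67 Å long (0.36).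

How high is that barrier, counted by two methods? The calculation comes to a barrier in electronic energy above the complex of the two partners at B3LYP-D3(BJ)/ma-def2-SVP (with p functions on hydrogen) in a conductor-like polarizable continuum model of acetonitrile that comes to 12.1 kcal/mol. Beside it stands a barrier in electronic energy above the complex of the two partners at ωB97M-V/def2-TZVP//B3LYP-D3(BJ)/ma-def2-SVP (with p functions on hydrogen) in a conductor-like polarizable continuum model of acetonitrile that comes to 18.6 kcal/mol.

Now back to C8-Br3, and to S6-C8 beside it. What is left of C8-Br3, and how long is S6-C8, where the stretch runs out? 100% into the stretch of the path in which the bonds change, the electronic energy at B3LYP-D3(BJ)/ma-def2-SVP (with p functions on hydrogen) in a conductor-like polarizable continuum model of acetonitrile stands at 1.1 kcal/mol below the complex of the two partners; S6-C8 is 1.99 Å long (bond order 0.86), C8-Br3 is 3.19 Å long (0.03). The point at 100% of that stretch is not the path's end: its energy stands 8.2 kcal/mol above the minimum at the product end of the path. The calculation gives a reaction energy of -9.3 kcal/mol in electronic energy between the minima at the two ends of the path at B3LYP-D3(BJ)/ma-def2-SVP (with p functions on hydrogen) in a conductor-like polarizable continuum model of acetonitrile.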